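Start with the ring in `C[SiH:9](C)[C@H:7]1[CH:1]=[CH:8][CH:2]=[C:5]1c1ccoc1`, the way you would read it on a drawing. It is a cyclopentadiene, a ring of five carbons. C7 is its saturated carbon, and it carries the dimethylsilyl group and one hydrogen. Its two ring neighbours are C1, which carries a hydrogen, and C5, which carries the furyl group. The silyl group can move to either neighbour, and that is the fork.

Path 1 ends at `C[SiH:9](C)[C@H:1]1[CH:8]=[CH:2][C:5](c2ccoc2)=[CH:7]1`. Here Si9-C1 forms and Si9-C7 breaks. C7-C5 rises to a double bond, and so does C8-C2, while C1-C8 and C2-C5 drop to single bonds. In this product the furyl group is on a doubly bonded carbon, and silicon is on a ring carbon that carries a hydrogen.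

Path 2 ends at `C[SiH:9](C)[C:5]1(c2ccoc2)[CH:7]=[CH:1][CH:8]=[CH:2]1`. Here Si9-C5 forms and Si9-C7 breaks. C7-C1 and C2-C8 rise to double bonds, while C5-C2 and C8-C1 drop to single bonds. In this product C5 carries both the silyl group and the furyl group.

The forecaster pictured both paths as one kind of event, a thermal shift of the silyl group around the ring. It reasoned that the two paths would differ only in the group on the receiving carbon. The forecaster reasoned that silicon arriving at C5 would meet a carbon already carrying an aryl ring. It expected the two methyl groups and the silicon hydrogen to come close to the furyl ring, and it judged that this would burden the transition state of path 2. The forecaster thought that the furyl group would be forced out of conjugation with the ring double bonds as C5 became a saturated centre. It argued that the product with both groups on one carbon would be the least stable arrangement, and that some of this cost would already be felt at the transition state. On path 1 the furyl group should remain on a doubly bonded carbon and stay conjugated with the diene, which should lower both product and transition state. The forecaster expected that path 1 would be the easier shift by a clear gap.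

Unless something else is named, an energy here is an electronic energy at ωB97M-V/def2-TZVP on geometries from B3LYP-D3(BJ)/def2-SVP in the gas phase, and a barrier is counted from the reactant at its lowest located minimum. The blind forecast that path 1 would have the lower barrier holds: the barrier in electronic energy above the reactant at its lowest located minimum at ωB97M-V/def2-TZVP//B3LYP-D3(BJ)/def2-SVP in the gas phase on path 1, 14.5 kcal/mol, is lower than that on path 2, 15.7 kcal/mol. As for the margin, the blind forecast of 3.5 kcal/mol for the gap by which path 1 would lie below the other, both barriers taken in electronic energy above the reactant at its lowest located minimum at ωB97M-V/def2-TZVP//B3LYP-D3(BJ)/def2-SVP in the gas phase, came out 2.3 kcal/mol too large. Set side by side, the barrier in electronic energy above the reactant at its lowest located minimum at ωB97M-V/def2-TZVP//B3LYP-D3(BJ)/def2-SVP in the gas phase of path 2 lies 1.2 kcal/mol above that of path 1, and path 1 is favoured over path 2, of the paths computed.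

What do the two transition states look like? By bond order is meant the Wiberg bond order in the IAO basis, by charge the IAO charge, at B3LYP-D3(BJ)/def2-SVP. Take path 1: Si9-C1 at the transition state of path 1, 2.17 Å, and Si9-C7, 2.19 Å, are about the same, and Si9-C7 and Si9-C1 are about equally far along at the transition state of path 1. Now path 2: Si9-C5 at the transition state of path 2, 2.22 Å, and Si9-C7, 2.21 Å, are about the same, and Si9-C7 and Si9-C5 are about equally far along at the transition state of path 2. Along the reaction, the transition state is central in both paths. The two paths are about the same in the Si9-C7 distance, the charge on Si9 and the charge on C7, all at the transition state.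

The two paths part on the arriving carbon, where the calculation places -0.25 e on C1 at the transition state of path 1 and -0.09 e on C5 at the transition state of path 2.

Then come the products. The reaction energy in electronic energy between the separate, relaxed molecules of the two sides at ωB97M-V/def2-TZVP//B3LYP-D3(BJ)/def2-SVP in the gas phase on path 2, 5.0 kcal/mol, is higher than that on path 1, 1.1 kcal/mol. For comparison, the barrier in electronic energy above the reactant at its lowest located minimum at B3LYP-D3(BJ)/def2-SVP in the gas phase on path 1, 16.5 kcal/mol, is lower than that on path 2, 18.1 kcal/mol.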